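`COC(=O)C[N+:6]([B-:7](F)(F)[CH2:9][CH:8]=[CH2:2])=[CH2:3]>>COC(=O)C[N:6]([B:7](F)F)[CH2:3][CH2:2][CH:8]=[CH2:9]`

`F[B-:7](F)([CH2:9][CH:8]=[CH2:2])[N+:6](Cc1ccccc1)=[CH2:3]>>F[B:7](F)[N:6](Cc1ccccc1)[CH2:3][CH2:2][CH:8]=[CH2:9]`

As drawn, from left to right, either reaction is a transfer of the allyl group from boron to the imine carbon within the adduct of an allylborane with an imine, over a ring of six, giving an aminoborane.

The single change between the two structures is the group on N6: the (methoxycarbonyl)methyl member carries a methylene bearing a methyl ester there, and the benzyl member carries a methylene bearing a phenyl ring. The rest of the two molecules is drawn alike, so one account serves both. Each reactant has boron B7 bonded to N6, to two fluorines and to the allyl chain through C9, and B7 carries the formal negative charge. N6 carries the formal positive charge and is double-bonded to the methylene carbon C3. The allyl chain runs from C9 through C8 to the terminal alkene carbon C2. The atoms C2, C3, N6, B7, C9 and C8 make up the ring of the reaction.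

One bond forms, C2-C3, and one bond breaks, C9-B7. In the same step, C2-C8 drops to a single bond, C8-C9 rises to a double bond, and N6-C3 drops to a single bond. The varied group is attached directly to N6, a ring atom next to C3, the carbon that takes the new bond. The ester and the phenyl ring stand one methylene away from N6, and neither takes part in a bond change. Each product is a neutral aminoborane: N6 bears the varied group, B7 with its two fluorines, and a carbon chain running C3, C2, C8, C9, which ends in a terminal alkene.

One set of geometries, from the gas phase, serves both media; electronic energy and the level B3LYP-D3(BJ)/def2-SVP apply to every barrier here; no lower barrier is named where the two lie within 1.0 kcal/mol; both members' barriers are counted from the reactant at its lowest located minimum. Each member's transition state is a boat; the chair paths are not compared here.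

In the gas phase the calculation gives 10.6 kcal/mol for the (methoxycarbonyl)methyl member and 12.8 kcal/mol for the benzyl member; between the two lies a gap of 2.2 kcal/mol, the (methoxycarbonyl)methyl member being the lower.

In a conductor-like polarizable continuum model of acetonitrile the barrier is 11.1 kcal/mol for the (methoxycarbonyl)methyl member and 14.9 kcal/mol for the benzyl member: the two lie 3.8 kcal/mol apart, and the (methoxycarbonyl)methyl member has the lower barrier.

Between the gas phase and the conductor-like model of acetonitrile the two barriers move by +0.5 kcal/mol (the (methoxycarbonyl)methyl member) and +2.1 kcal/mol (the benzyl member); with its sign, as the benzyl member's barrier less the (methoxycarbonyl)methyl member's, the gap reads +2.2 kcal/mol and then +3.8 kcal/mol: a move of 1.6 kcal/mol.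

With 182 pairs of 134 reactions of this class counted, by size, the median move is 2.0 kcal/mol for a barrier and 0.5 kcal/mol for a gap, and eight gaps of ten move by 1.0 kcal/mol or less; 117 of the pairs have a gap that is called in the gas phase: in the conductor-like model of acetonitrile the order is kept in 102 of these, turned round in none and too close to call in 15; this pair is among those counted.

If a further pair of this class is in question, take the gap in the gas phase as the estimate of the gap in the conductor-like model of acetonitrile, usually to within 1.0 kcal/mol; a barrier by itself moves by 2.0 kcal/mol in the median, at least twice as far as a gap (0.5 kcal/mol); these numbers leave aside how near the continuum model comes to the truth.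

With 1.6 kcal/mol, the move of this pair's gap lies beyond the allowance of 1.0 kcal/mol; the pair's order holds: the (methoxycarbonyl)methyl member has the lower barrier in the gas phase and in the conductor-like model of acetonitrile.

How often such an estimate holds was counted on some computed cases of the class; for further cases it may hold less often.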